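Take the reaction as drawn, and read off which groups sit on and next to the reacting atoms: `C[B:7](C)[C@H:6]1[CH:2]=[CH:5][CH:4]=[C:8]1c1ccoc1>>C[B:7](C)[C@@:8]1(c2ccoc2)[CH:6]=[CH:2][CH:5]=[CH:4]1`. The step drawn here, read from left to right, is a [1,5]-sigmatropic shift of a boryl group around a cyclopentadiene ring.

Where is the boron in the reactant? On C6, the one ring carbon drawn with four single bonds: to B7, C2, C8 and a hydrogen. B7 carries two methyl groups as well, which gives it three bonds in all, and neither species has a formal charge. What stands right beside C6? C8, and C8 bears the ring's other substituent, a furan ring joined through a carbon that has no bond to the furan oxygen. None of the bonds of that furan ring is among those that change.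

Now go round the five-membered ring of the reactant: C6, C2, C5, C4, C8, and back to C6. You find two double bonds, C2-C5 and C8-C4, joined by the single bond C4-C5, and C2, C5 and C4 each carry one hydrogen.

What has to change at boron? B7-C6 breaks, and B7-C8 is the new bond. And in the ring? C8-C4 drops to a single bond, and so does C5-C2, while C6-C2 rises to a double bond, and so does C4-C5.

What is new in the product? C8 now bears both B7 and the furan ring, and it has no hydrogen. C6 keeps its hydrogen and is now a doubly bonded ring carbon.

Counted from the reactant at its lowest located minimum: electronic energies, gas phase, geometries from B3LYP-D3(BJ)/def2-SVP throughout. At M06-2X/def2-TZVP this step's barrier is 7.7 kcal/mol, at ωB97M-V/def2-TZVP 7.9 kcal/mol: a move by +0.2 kcal/mol. Among the 44 steps of its class computed alike the median move is +0.6 kcal/mol; between 0.0 kcal/mol and +0.9 kcal/mol lie eight of ten: this step lies inside that span. The barrier at M06-2X/def2-TZVP with the class's median added came within 0.6 kcal/mol of the barrier at ωB97M-V/def2-TZVP in eight of ten or more of these steps: allow for as much on a next step of the class. This step's own sum, 8.3 kcal/mol, misses its barrier at ωB97M-V/def2-TZVP by 0.4 kcal/mol: within the allowance; without the median added the miss is 0.2 kcal/mol; this step is itself among the 44 steps counted.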